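Two new bonds have to be made in `O=[C:8]=[C:5](F)F.CC[C:6]#[C:7]C(C)=O>>CC[C:6]1=[C:7](C(C)=O)[C:5](F)(F)[C:8]1=O`: C5-C7 forms and C8-C6 forms. No bond breaks outright. C5-C8 drops to a single bond, and C6-C7, drawn triple in the alkyne, drops to a double bond.

Which groups ride along on these atoms? In the ketene `O=[C:8]=[C:5](F)F`, C5 carries the two fluorine atoms and C8 carries the oxygen. In the alkyne `CC[C:6]#[C:7]C(C)=O`, C7 carries the acetyl group and C6 the ethyl group. The product `CCC1=C(C(C)=O)C(F)(F)C1=O` holds a ring of four carbon atoms. As drawn, from left to right, this step is a [2+2] cycloaddition of a ketene with an alkyne to a cyclobutenone.

How high is the climb on the way to that ring, and what does "the barrier" stand for? A height becomes a number once its kind of energy, its zero, its level and its medium have been named. To begin with one convention, unless something else is named, an energy here is an electronic energy at ωB97M-V/def2-TZVP on geometries from B3LYP-D3(BJ)/def2-SVP in the gas phase and a barrier is counted from the separated molecules. On those terms, the calculation assigns this step a 7.6 kcal/mol barrier at ωB97M-V/def2-TZVP//B3LYP-D3(BJ)/def2-SVP in the gas phase, in electronic energy, above the separated molecules.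

Does that number stay put when the structures are kept and the energy is evaluated by other methods? With the saddle point and the minima on both sides kept as optimised at B3LYP-D3(BJ)/def2-SVP, the barrier in electronic energy above the separated molecules in the gas phase comes to 2.4 kcal/mol at B3LYP-D3(BJ)/def2-SVP, 5.2 kcal/mol at B3LYP-D3(BJ)/def2-TZVP, 4.4 kcal/mol at M06-2X/6-31G(d), 7.7 kcal/mol at M06-2X/def2-TZVP and 7.6 kcal/mol at ωB97M-V/def2-TZVP.

What does each step away from the level of the geometries amount to? Take the basis set of the geometry's own functional to begin with: set against B3LYP-D3(BJ)/def2-SVP, B3LYP-D3(BJ)/def2-TZVP//B3LYP-D3(BJ)/def2-SVP raises the barrier, counted from the separated molecules, by 2.8 kcal/mol; both barriers are in electronic energy in the gas phase. Next comes a change of functional: set against B3LYP-D3(BJ)/def2-SVP, M06-2X/6-31G(d)//B3LYP-D3(BJ)/def2-SVP raises the barrier, counted from the separated molecules, by 2.0 kcal/mol; both barriers are in electronic energy in the gas phase. The third comparison reads like this: set against B3LYP-D3(BJ)/def2-SVP, M06-2X/def2-TZVP//B3LYP-D3(BJ)/def2-SVP raises the barrier, counted from the separated molecules, by 5.3 kcal/mol; both barriers are in electronic energy in the gas phase.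

Does a surrounding continuum shift the saddle point against the separated molecules? Two models of one solvent come up here: going from the gas phase to a conductor-like polarizable continuum model of acetonitrile at B3LYP-D3(BJ)/def2-SVP, in electronic energy, moves the barrier, counted from the separated molecules, by 0.1 kcal/mol: the two values count as about the same. The second model gives its own value: going from the gas phase to the SMD (solvation model based on density) continuum model of acetonitrile at B3LYP-D3(BJ)/def2-SVP, in electronic energy, moves the barrier, counted from the separated molecules, by 0.5 kcal/mol: the two values count as about the same. A second solvent receives the same two treatments: going from the gas phase to a conductor-like polarizable continuum model of toluene at B3LYP-D3(BJ)/def2-SVP, in electronic energy, moves the barrier, counted from the separated molecules, by 0.0 kcal/mol: the two values count as about the same. In the other model, going from the gas phase to the SMD (solvation model based on density) continuum model of toluene at B3LYP-D3(BJ)/def2-SVP, in electronic energy, moves the barrier, counted from the separated molecules, by 0.0 kcal/mol: the two values count as about the same.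

Where does the step lead, once the ring has closed? The step has a reaction energy of -67.8 kcal/mol at B3LYP-D3(BJ)/def2-SVP in the gas phase, in electronic energy, between the minima at the two ends of the path. It also has a reaction energy of -69.6 kcal/mol at ωB97M-V/def2-TZVP//B3LYP-D3(BJ)/def2-SVP in the gas phase, in electronic energy, between the minima at the two ends of the path.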